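In `O[NH:1][C:7](=[O:6])[CH:4]=[CH2:3]>>O[NH:1][CH2:3][CH:4]=[C:7]=[O:6]`, N1-C3 forms. N1-C7 breaks in the same step. By its class are meant the steps of two public data sets, computed anew, that share its pattern of bonds formed, broken and changed in order between the same elements.

What is the reactant? It is the hydroxamic acid of acrylic acid, an open chain with no formal charge on any atom. C3 is the terminal methylene carbon: it bears two hydrogens and is joined to C4 by a double bond. C4 bears one hydrogen and is joined to C7 by a single bond. C7 is the carbonyl carbon: it bears no hydrogen, holds O6 through a double bond, and is joined to N1 by the amide bond. N1 bears one hydrogen and a hydroxyl group.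

What has to travel? One molecule goes in and one comes out, and the two are isomers. The nitrogen, with its hydrogen and its hydroxyl group, passes from C7 to C3, across the three-carbon unit of C3, C4 and C7. Every hydrogen stays on the atom that bears it in the reactant.

Which other bonds change in the same step? C4-C3 drops to a single bond. C7-C4 rises to a double bond. O6 is joined to C7 by a double bond on both sides of the arrow.

What is new in the product? It is a ketene: C7 now bears two double bonds, one to C4 and one to O6, and C3 is a methylene carbon that holds the hydroxylamine nitrogen N1.

What shape do the reacting atoms take at the saddle point? There N1, C3, C4 and C7 form a ring of four atoms, and O6 stands outside it.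

Geometries from B3LYP-D3(BJ)/def2-SVP; on them electronic energies in the gas phase, barriers from the minimum at the reactant end of the path. The barrier of this step: 58.6 kcal/mol at B3LYP/def2-SVP; 58.3 kcal/mol at B3LYP-D3(BJ)/def2-SVP; the move, -0.3 kcal/mol. Eight of ten of the 181 steps of its class computed alike show a move between -1.1 kcal/mol and +0.1 kcal/mol, with a median of -0.4 kcal/mol: this step lies inside that span. A small median move, -0.4 kcal/mol: what counts on a next step of this class computed alike is the allowance, 0.7 kcal/mol around the barrier at B3LYP/def2-SVP with the median added: it held in eight of ten or more of these steps. This step's own sum, 58.2 kcal/mol, misses its barrier at B3LYP-D3(BJ)/def2-SVP by 0.1 kcal/mol: within the allowance; without the median added the miss is 0.3 kcal/mol; this step is itself among the 181 steps counted.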